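Problem. For the step `[H]/N=[C:6](/[N:1](N)[CH3:9])[N:2](C)C>>C[N:2](C)[CH3:9].N=[C:6]=[N:1]N`, state how high the barrier is and how long C9-N2, C9-N1 and N2-C6 are at the transition state. The convention for the answer: what follows is electronic energy at B3LYP-D3/TZVP in the gas phase wherever nothing else is named, with each barrier counted from the reactant as the data set optimised it on its own. The saddle point and the energies, at B3LYP-D3/TZVP, come from the RGD1 data set, which assigned the saddle point to this reaction with a trained classifier and reports no path followed from it at a DFT level; ours, on the data set's geometries, are the bond orders and charges, at B3LYP-D3(BJ)/def2-SVP.

Solution. Read the drawn structures side by side. In the reactant `[H]/N=[C:6](\[N:2](C)C)[N:1]([CH3:9])N` the central carbon C6 carries three nitrogen atoms: an imino nitrogen, the dimethylamino nitrogen N2, and N1, which bears both an amino group and the methyl carbon C9. On the product side stand two molecules, `C[N:2](C)[CH3:9]` and `N=[C:6]=[N:1]N`. In the amine, N2 holds three methyl groups, one of them C9. In the other product, C6 keeps two nitrogen atoms, each drawn with a double bond to it, and N1 keeps its amino group. Three bonds are therefore at stake. C9-N2 forms. C9-N1 breaks. N2-C6 breaks. The atoms N1, C6, N2 and C9 make up a ring of four atoms at the transition state, so the methyl group is handed from one nitrogen to the other across C6.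

What kind of saddle point should one picture? The forecaster pictured a substitution at the methyl carbon with N2 as the internal nucleophile and N1 as the leaving atom. It reasoned that so small a ring could not offer the linear arrangement that such a substitution would want, so the barrier should be high. The forecaster judged that the methyl group and the amino and imino groups would do nothing to ease it. The forecaster also argued that a dimethylamino nitrogen partly detached from C6 should be the better nucleophile, so it expected N2-C6 to be clearly stretched at the saddle point. The distance from the methyl carbon to N2 was expected to be long, as for a methyl group caught between two nitrogen atoms.

Now the geometry. The optimised saddle point shows 2.10 Å for C9-N2 and 2.22 Å for C9-N1 and 1.47 Å for N2-C6 at the transition state. On the new bond to the methyl carbon: the forecast of 2.10 Å for C9-N2 was exactly right, which counts as a hit. On the bond from the amine nitrogen to the central carbon: the forecast of 1.95 Å for N2-C6 was 0.48 Å too long.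

The bond orders address the same question in another currency; charges are IAO charges and bond orders are Wiberg bond orders in the IAO basis, at B3LYP-D3(BJ)/def2-SVP on the data set's geometries. The calculation gives an N2-C6 bond order of 0.90 at the transition state, beside a C9-N1 bond order of 0.36 and a C9-N2 bond order of 0.40. On how far each has come: C9-N1 stands at 63% of its change in bond order, and N2-C6 stands at 16% of its change in bond order. For the methyl carbon's two contacts, at the transition state, C9-N2 is less advanced than C9-N1. The remaining ring bond has an N1-C6 bond order of 1.35 at the transition state.

Finally the energies. For the forward direction the calculation gives a barrier in electronic energy at B3LYP-D3/TZVP in the gas phase (above the reactant as the data set optimised it on its own) that comes to 75.6 kcal/mol. On the height of the barrier: the blind forecast of 46.0 kcal/mol for the barrier in electronic energy at B3LYP-D3/TZVP in the gas phase (above the reactant as the data set optimised it on its own) was 29.6 kcal/mol too low. Between the two sides the calculation gives a 25.6 kcal/mol reaction energy in electronic energy at B3LYP-D3/TZVP in the gas phase (between the molecules of the two sides, each as the data set optimised it on its own). For the back reaction, trimethylamine adding to the carbodiimide, it gives a 49.9 kcal/mol reverse barrier in electronic energy at B3LYP-D3/TZVP in the gas phase (above the separate products, each as the data set optimised it on its own).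

Answer: a barrier of 75.6 kcal/mol in electronic energy at B3LYP-D3/TZVP in the gas phase (above the reactant as the data set optimised it on its own); C9-N2 at 2.10 Å and C9-N1 at 2.22 Å and N2-C6 at 1.47 Å at the transition state.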